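We have `CC(C)[CH2:6][C:3]1([Se@:7](C)=[O:9])CCC1>>CC(C)[CH:6]=[C:3]1CCC1.C[Se:7][OH:9]` on the board. The molecule holds a four-membered carbon ring. C3 is a ring atom, and it carries Se7, which bears a methyl group and the oxygen O9. Next door stands C6, with an isopropyl group and the hydrogen H6 on it. Reading across the arrow, H6-O9 forms, H6-C6 breaks and C3-Se7 breaks, while C6-C3 rises to a double bond and Se7-O9 drops to a single bond. The two products are `CC(C)C=C1CCC1` and `C[Se]O`. The step drawn here, read from left to right, is a selenoxide syn elimination.

What should we anticipate from these structures alone? The forecaster reasoned that the substituted carbon C3 would release selenium readily. It expected the climb to be easy. For the overall energy the forecaster expected a downhill step. It reasoned that H6-O9 and the C6-C3 double bond would replace a weak C3-Se7, H6-C6 and a polar selenium-oxygen double bond. It expected the new double bond on the ring to take back part of that gain.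

Let us fix our terms: unless something else is named, an energy here is an electronic energy at ωB97M-V/def2-TZVP on geometries from B3LYP-D3(BJ)/def2-SVP in the gas phase and a barrier is counted from the reactant at its lowest located minimum. For the height of the saddle point, the calculation gives a barrier of 28.0 kcal/mol in electronic energy above the reactant at its lowest located minimum at ωB97M-V/def2-TZVP//B3LYP-D3(BJ)/def2-SVP in the gas phase. The blind forecast of 18.0 kcal/mol for the barrier in electronic energy above the reactant at its lowest located minimum at ωB97M-V/def2-TZVP//B3LYP-D3(BJ)/def2-SVP in the gas phase proved 10.0 kcal/mol too low.

Now we walk along the kinds of energy. The first correction on the board gives us a barrier of 24.2 kcal/mol in electronic energy with zero-point energy above the reactant at its lowest located minimum at ωB97M-V/def2-TZVP//B3LYP-D3(BJ)/def2-SVP in the gas phase. The next entry we write is a barrier of 24.1 kcal/mol in enthalpy above the reactant at its lowest located minimum at ωB97M-V/def2-TZVP//B3LYP-D3(BJ)/def2-SVP in the gas phase. The free energy of activation is the gap in free energy between the reactant and the saddle point, the quantity that fixes the rate of the step. Our first entry of that kind is a barrier of 23.8 kcal/mol in free energy (harmonic, 1 atm) above the reactant at its lowest located minimum at ωB97M-V/def2-TZVP//B3LYP-D3(BJ)/def2-SVP in the gas phase. For the other standard state we write a barrier of 23.8 kcal/mol in free energy (harmonic, 1 M) above the reactant at its lowest located minimum at ωB97M-V/def2-TZVP//B3LYP-D3(BJ)/def2-SVP in the gas phase. Treating the low modes separately, we arrive at a barrier of 24.0 kcal/mol in free energy (low modes after Grimme, 1 atm) above the reactant at its lowest located minimum at ωB97M-V/def2-TZVP//B3LYP-D3(BJ)/def2-SVP in the gas phase. Its partner at the other standard state is a barrier of 24.0 kcal/mol in free energy (low modes after Grimme, 1 M) above the reactant at its lowest located minimum at ωB97M-V/def2-TZVP//B3LYP-D3(BJ)/def2-SVP in the gas phase.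

Where does the count begin? The barriers so far all share the zero named at the outset. The end of the path offers a starting point of its own, and from there we have a barrier of 23.9 kcal/mol in electronic energy above the minimum at the reactant end of the path at ωB97M-V/def2-TZVP//B3LYP-D3(BJ)/def2-SVP in the gas phase.

Now, where the step leads. We find a reaction energy of -7.3 kcal/mol in electronic energy between the minima at the two ends of the path at ωB97M-V/def2-TZVP//B3LYP-D3(BJ)/def2-SVP in the gas phase. We also have a reaction energy of -10.2 kcal/mol in electronic energy between the minima at the two ends of the path at B3LYP-D3(BJ)/def2-SVP in the gas phase. We note a reaction energy of 4.2 kcal/mol in electronic energy between the separate, relaxed molecules of the two sides at ωB97M-V/def2-TZVP//B3LYP-D3(BJ)/def2-SVP in the gas phase. The blind forecast of -9.0 kcal/mol for the reaction energy in electronic energy between the separate, relaxed molecules of the two sides at ωB97M-V/def2-TZVP//B3LYP-D3(BJ)/def2-SVP in the gas phase proved 13.2 kcal/mol too low.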